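`C[O:4][C:3](=O)[N:1]1[O:6][CH2:5]1`

Three bonds have to break, C3-O4, C5-N1 and N1-O6, and one new bond, N1-O4, forms. The reactant `C[O:4][C:3](=O)[N:1]1[O:6][CH2:5]1` holds a three-membered ring made of N1, O6 and the methylene carbon C5. N1 also carries the carbonyl carbon C3, and C3 bears the methoxy oxygen O4. On the product side stand `[O:6]=[CH2:5]` and `C[O:4][N:1]=[C:3]=O`. C5 and O6 leave as one fragment, and C5-O6 rises to a double bond. In the other fragment the methoxy oxygen O4 is attached to N1, while C3 keeps its carbonyl oxygen, and N1-C3 rises to a double bond. The whole change is written as `C[O:4][C:3](=O)[N:1]1[O:6][CH2:5]1>>[O:6]=[CH2:5].C[O:4][N:1]=[C:3]=O`.

The drawn structures leave several questions open. Do the two ring bonds at N1 open while the methoxy group is still on C3, or does the shift of O4 run alongside? Where on the path does the transition state lie? How high is the climb?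

Two conventions are needed for what comes next. For the electronic description, charges are IAO charges and bond orders are Wiberg bond orders in the IAO basis. For the energies, the level is B3LYP-D3(BJ)/def2-SVP in the gas phase and the energies are given in electronic energy, unless something else is named; a barrier is counted from the minimum at the reactant end of the path.

The place to begin is the reactant end, where the things to look at are the two ring bonds at N1 and the distance between N1 and O4. In the calculation, 3% into the stretch of the path in which the bonds change, the electronic energy at B3LYP-D3(BJ)/def2-SVP in the gas phase stands at 19.8 kcal/mol above the minimum at the reactant end of the path; N1-O4 is 2.24 Å long (bond order 0.06), C3-O4 is 1.36 Å long (1.00), C5-N1 is 1.49 Å long (0.92), N1-O6 is 1.67 Å long (0.86).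

The next thing to ask is where the top of the profile stands. According to the computed path, the transition state lies at 42% of the stretch of the path in which the bonds change, and judged by how far the bond changes have come, the transition state is central. The climb to this point comes out as a barrier in electronic energy above the minimum at the reactant end of the path at B3LYP-D3(BJ)/def2-SVP in the gas phase that comes to 49.2 kcal/mol. A single-point energy on the same geometries yields a barrier in electronic energy above the minimum at the reactant end of the path at ωB97M-V/def2-TZVP//B3LYP-D3(BJ)/def2-SVP in the gas phase that comes to 52.9 kcal/mol.

How are the four bonds placed at that saddle point? For the ring bonds the analysis finds that N1-O6 and C5-N1 are about equally far along at the transition state. Set against the migration of the methoxy oxygen, C5-N1 is further along than N1-O4 at the transition state, and N1-O6 is further along than C3-O4 at the transition state.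

The question of sequence can now be taken over the whole path. As to its shape, along the path the bonds change in one stage. Within it, along the path N1-O4 lags behind C5-N1, and along the path N1-O6 changes before C3-O4. The midpoints of the ring bonds locate this: N1-O6 reaches half of its change at 29% of the stretch of the path in which the bonds change, and C5-N1 reaches half of its change at 30% of that stretch. For the two bonds at O4, N1-O4 reaches half of its change at 47% of that stretch, and C3-O4 reaches half of its change at 62% of that stretch.

What remains is the product side of the saddle point. There the atoms to watch are O4, placed between C3 and N1, and the departing fragment of C5 and O6. On this side of the profile, 76% into the stretch of the path in which the bonds change, the electronic energy at B3LYP-D3(BJ)/def2-SVP in the gas phase stands at 38.9 kcal/mol above the minimum at the reactant end of the path; N1-O4 is 1.61 Å long (bond order 0.79), C3-O4 is 1.69 Å long (0.37), C5-N1 is 2.52 Å long (0.04), N1-O6 is 2.56 Å long (0.03).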